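`Fc1ccccc1[C:9](=[O:7])[CH2:1][B:3]1OCCCO1`

Look first at the atoms around the methylene carbon C1. It is bonded to B3 on one side and to the carbonyl carbon C9 on the other. B3 is part of a ring and carries two ring oxygens. The ring in question has six members, closed by a chain of three carbons between those two oxygens. C9 is double-bonded to O7 and also carries a benzene ring with a fluorine on the neighbouring ring carbon. The step as drawn is `Fc1ccccc1[C:9](=[O:7])[CH2:1][B:3]1OCCCO1>>Fc1ccccc1[C:9]([O:7][B:3]1OCCCO1)=[CH2:1]`.

The step drawn here, read from left to right, is a 1,3-shift of boron from carbon to oxygen in an alpha-boryl ketone.

Which bonds must change? Comparing the two sides, B3-O7 forms and B3-C1 breaks. C1-C9 rises to a double bond, and C9-O7 drops to a single bond. The saddle point and the minima on both sides were optimised at B3LYP-D3(BJ)/def2-SVP, and each other level here is a single point on those structures.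

How high is the saddle point, and what number does each level give for it? Here the level is B3LYP-D3(BJ)/def2-SVP in the gas phase, energies are told in electronic energy and a barrier is measured from the reactant at its lowest located minimum, save where something else is named. The level of the optimisation gives a barrier of 29.6 kcal/mol in electronic energy above the reactant at its lowest located minimum at B3LYP-D3(BJ)/def2-SVP in the gas phase. Next in line stands a barrier of 27.9 kcal/mol in electronic energy above the reactant at its lowest located minimum at B3LYP/def2-SVP//B3LYP-D3(BJ)/def2-SVP in the gas phase. The third entry is a barrier of 28.0 kcal/mol in electronic energy above the reactant at its lowest located minimum at ωB97M-V/def2-TZVP//B3LYP-D3(BJ)/def2-SVP in the gas phase.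

What energy separates the two minima at these levels? The optimised structures have a -8.8 kcal/mol reaction energy in electronic energy between the reactant and the product, each at its lowest located minimum at B3LYP-D3(BJ)/def2-SVP in the gas phase. The next entry is a -8.5 kcal/mol reaction energy in electronic energy between the reactant and the product, each at its lowest located minimum at B3LYP/def2-SVP//B3LYP-D3(BJ)/def2-SVP in the gas phase. The third entry is a -7.7 kcal/mol reaction energy in electronic energy between the reactant and the product, each at its lowest located minimum at ωB97M-V/def2-TZVP//B3LYP-D3(BJ)/def2-SVP in the gas phase.

What part of the barrier belongs to the dispersion term? At B3LYP-D3(BJ)/def2-SVP, in electronic energy, the D3(BJ) dispersion term raises the barrier, counted from the reactant at its lowest located minimum, by 1.7 kcal/mol.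

And what separates the level of the optimisation from the remaining level? Going from B3LYP-D3(BJ)/def2-SVP to ωB97M-V/def2-TZVP//B3LYP-D3(BJ)/def2-SVP, in electronic energy in the gas phase, lowers the barrier, counted from the reactant at its lowest located minimum, by 1.6 kcal/mol.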